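`O=C[C:9]#[N+:3][S-:6].CC[C:4](C=O)=[CH2:1]`

Two bonds have to be made, C9-C4 and S6-C1, and none has to be broken outright. C9-N3 drops from a triple to a double bond, and C4-C1 drops to a single bond. The reaction as drawn is `O=C[C:9]#[N+:3][S-:6].CC[C:4](C=O)=[CH2:1]>>CC[C@:4]1(C=O)[C:9](C=O)=[N:3][S:6][CH2:1]1`. The step drawn here, read from left to right, is a 1,3-dipolar cycloaddition of a nitrile sulfide to an alkene.

In the nitrile sulfide `O=C[C:9]#[N+:3][S-:6]`, C9 carries a formyl group and is triple-bonded to N3, which bears the formal positive charge, and S6 bears the formal negative charge. In the alkene `[CH2:1]=[C:4](C=O)CC`, C4 carries a formyl group and an ethyl group and is double-bonded to C1, a methylene end. C9 and S6 are the two ends of the chain C9, N3, S6, and C4 and C1 are the two atoms of the alkene's double bond. The product `CC[C@@:4]1(C=O)[CH2:1][S:6][N:3]=[C:9]1C=O` is a five-membered ring of three carbons, one nitrogen and one sulfur, and it carries no formal charges. In it, N3 is double-bonded to C9 and singly bonded to S6, and C1 is a ring methylene between S6 and C4. C4 is a stereocentre that holds the ethyl group, a formyl group, C9 and C1; the formyl group on C9 stays as drawn.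

Throughout, energies are given in electronic energy at B3LYP-D3(BJ)/def2-SVP in the gas phase, unless something else is named, and a barrier is counted from the complex of the two partners. Here by bond order is meant the Wiberg bond order in the IAO basis. The path runs in one stage.

How high is the barrier? The calculation gives a barrier in electronic energy above the complex of the two partners at B3LYP-D3(BJ)/def2-SVP in the gas phase that comes to 10.2 kcal/mol. Beside it stands a barrier in electronic energy above the complex of the two partners at ωB97M-V/def2-TZVP//B3LYP-D3(BJ)/def2-SVP in the gas phase that comes to 11.9 kcal/mol.

Where does the transition state lie? The transition state comes at 43% of the stretch of the path in which the bonds change, and judged by how far the bond changes have come, the transition state is early. The atoms to read at that place are C9 and C4 for one new bond and S6 and C1 for the other: 43% into the stretch of the path in which the bonds change, the electronic energy at B3LYP-D3(BJ)/def2-SVP in the gas phase stands at 10.2 kcal/mol above the complex of the two partners; C9-C4 is 2.29 Å long (bond order 0.25), S6-C1 is 2.58 Å long (0.34). The same atoms are the ones to read at the next point, with C9-C4 and S6-C1 in view: 73% into that stretch the energy stands at -0.9 kcal/mol; C9-C4 is 1.90 Å long (bond order 0.66), S6-C1 is 2.30 Å long (0.72). The point at 73% of that stretch is not the path's end: its energy stands 28.6 kcal/mol above the minimum at the product end of the path. The step has a reaction energy in electronic energy between the minima at the two ends of the path at B3LYP-D3(BJ)/def2-SVP in the gas phase that comes to -29.5 kcal/mol. B3LYP-D3(BJ)/def2-SVP puts this step's reaction energy too high: on the same geometries ωB97M-V/def2-TZVP gives -41.3 kcal/mol.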